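Which way round does the diazo compound `C[C:4](C)=[N+:9]=[N-:7]` add across the terminal alkyne `[CH:6]#[C:5]Cc1ccccc1Cl`, and how high is the barrier on each path?

Start with the groups on the reacting atoms. In the diazo compound, C4 carries two methyl groups and is double-bonded to the central nitrogen N9, and N9 is double-bonded to the terminal nitrogen N7. In the alkyne, C5 carries a methylene group, and that methylene group links it to a benzene ring. The chlorine stands on the ring carbon next to the one that bears the methylene group. C6, the other end of the triple bond, carries one hydrogen. C4 and N7 are the two ends of the diazo compound that take up new bonds, and C5 and C6 are the two ends of the alkyne.

Two pairings are possible. In the path named substituted carbon at carbon, C4 bonds to C5 and N7 bonds to C6: `C[C:4](C)=[N+:9]=[N-:7].Clc1ccccc1C[C:5]#[CH:6]>>C[C:4]1(C)[N:9]=[N:7][CH:6]=[C:5]1Cc1ccccc1Cl`. In the path named substituted carbon at nitrogen, C4 bonds to C6 and N7 bonds to C5: `C[C:4](C)=[N+:9]=[N-:7].Clc1ccccc1C[C:5]#[CH:6]>>C[C:4]1(C)[N:9]=[N:7][C:5](Cc2ccccc2Cl)=[CH:6]1`. Each path forms two new bonds, C4-C5 and N7-C6 in the one, C4-C6 and N7-C5 in the other. Each product holds a ring of five atoms, with C4, N9, N7 and the two alkyne carbons in it. In both, C4-N9 drops to a single bond and C5-C6 drops from a triple to a double bond. The products differ in where the methylene arm ends up: beside C4 on the one path, beside N7 on the other.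

From the structures alone, a forecaster would look at the frontier orbitals and at the groups around C4. The forecaster reasoned that the two methyl groups would push the occupied frontier orbital of the diazo compound up and that its largest coefficient would sit on C4. It reasoned that the empty orbital of the alkyne would have its larger coefficient on C6. Matching these two coefficients should give C4-C6 bonding. The forecaster argued that bringing C4 toward C5 would press the two largest groups against each other. The arm on C5 should cost little beside the slim N7. The forecaster expected that the substituted carbon at nitrogen path would have the lower barrier.

What follows is electronic energy at ωB97M-V/def2-TZVP on geometries from B3LYP-D3(BJ)/def2-SVP in the gas phase, with each barrier counted from the separated molecules, wherever nothing else is named. Now the barriers: the blind forecast that the substituted carbon at nitrogen path would have the lower barrier does not hold: the barrier in electronic energy above the separated molecules at ωB97M-V/def2-TZVP//B3LYP-D3(BJ)/def2-SVP in the gas phase on the substituted carbon at carbon path, 13.2 kcal/mol, and that on the substituted carbon at nitrogen path, 12.5 kcal/mol, are about the same. In the calculation, the barrier in electronic energy above the separated molecules at ωB97M-V/def2-TZVP//B3LYP-D3(BJ)/def2-SVP in the gas phase of the substituted carbon at nitrogen path and that of the substituted carbon at carbon path lie 0.7 kcal/mol apart, which counts as about the same. The substituted carbon at nitrogen path and the substituted carbon at carbon path lie too close to name a winner.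

Next come the transition states themselves. In each one the reacting atoms form a ring of five atoms: C4, N9, N7, C5 and C6. By bond order is meant the Wiberg bond order in the IAO basis, by charge the IAO charge, at B3LYP-D3(BJ)/def2-SVP. On the position along the path, the transition state is early in both paths. The two paths are about the same in the mean share of their change in bond order that the two forming bonds have made and the charge on C4, all at the transition state.

What differs is the balance between the two forming bonds and the charge on the other ring atoms. On the balance, the synchronicity at the transition state of the substituted carbon at carbon path, 0.93, is larger than that at the transition state of the substituted carbon at nitrogen path, 0.84. At the terminal nitrogen, the charge on N7 at the transition state of the substituted carbon at carbon path, -0.11 e, is more positive than that at the transition state of the substituted carbon at nitrogen path, -0.14 e. On both paths C6 is the alkyne carbon with the hydrogen and C5 the one with the methylene group. The substituted carbon at carbon path carries -0.25 e on C6 at the transition state of the substituted carbon at carbon path and -0.08 e on C5. The substituted carbon at nitrogen path carries -0.26 e on C6 at the transition state of the substituted carbon at nitrogen path and -0.05 e on C5.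

The two ring products come next: the reaction energy in electronic energy between the separate, relaxed molecules of the two sides at ωB97M-V/def2-TZVP//B3LYP-D3(BJ)/def2-SVP in the gas phase on the substituted carbon at carbon path, -60.5 kcal/mol, and that on the substituted carbon at nitrogen path, -61.4 kcal/mol, are about the same. For the geometry's own level, the barrier in electronic energy above the separated molecules at B3LYP-D3(BJ)/def2-SVP in the gas phase on the substituted carbon at carbon path, 9.2 kcal/mol, and that on the substituted carbon at nitrogen path, 9.6 kcal/mol, are about the same.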